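`O=[C:9]1[CH2:8][C@@H:3](c2cccc(C(F)(F)F)c2)[O:1]1>>O=[C:9]=[O:1].FC(F)(F)c1cccc([CH:3]=[CH2:8])c1`

`CCC[C@H:3]1[CH2:8][C:9](=O)[O:1]1>>CCC[CH:3]=[CH2:8].O=[C:9]=[O:1]`

As drawn, from left to right, either reaction is a loss of carbon dioxide from a beta-lactone ([2+2] cycloreversion to an alkene).

The two structures differ in one group, the one on C3: the 3-(trifluoromethyl)phenyl member carries a benzene ring there, bonded to C3 through one ring carbon, with a trifluoromethyl group on the ring meta to that carbon; the propyl member carries an unbranched chain of three carbons, bonded to C3 through its end carbon. Everything else in the two reactants is drawn alike. Each reactant is a four-membered ring of O1, C9, C8 and C3, closed by the bonds O1-C9, C8-C9, C8-C3 and C3-O1. C9 is the carbonyl carbon of the cyclic ester and bears an oxygen outside the ring; C8 is a methylene carbon; C3 bears one hydrogen and the varied group, and is a stereocentre. In both reactions, C8-C9 breaks and C3-O1 breaks, and the ring opens into two molecules. C8-C3 rises to a double bond, and O1-C9 rises to a double bond. The varied group stands directly on C3, a reacting atom that loses its bond to O1; the trifluoromethyl group of the 3-(trifluoromethyl)phenyl member lies on the benzene ring, away from the reacting atoms. One product of each reaction is carbon dioxide, made up of C9, O1 and the carbonyl oxygen. The other is a terminal alkene with its methylene end at C8: a styrene bearing the trifluoromethyl group in the 3-(trifluoromethyl)phenyl member, and a five-carbon alkene with the propyl chain on C3 in the propyl member.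

A barrier means, for both members, the height above the reactant at its lowest located minimum; the barriers are given at B3LYP-D3(BJ)/def2-SVP, in the gas phase, all of them; both kinds of energy are computed on one set of geometries, optimised at B3LYP-D3(BJ)/def2-SVP, with the harmonic frequencies from there; a gap is called only where it is larger than 1.0 kcal/mol; for the free energies every molecule counts as an ideal gas at 1 atm and 298.15 K. In electronic energy the barrier is 33.5 kcal/mol for the 3-(trifluoromethyl)phenyl member and 36.0 kcal/mol for the propyl member, a gap of 2.5 kcal/mol with the 3-(trifluoromethyl)phenyl member as the lower. In free energy one finds a barrier of 30.4 kcal/mol for the 3-(trifluoromethyl)phenyl member and of 32.6 kcal/mol for the propyl member; the 3-(trifluoromethyl)phenyl member's is the lower by 2.2 kcal/mol. With the change of the kind of energy the 3-(trifluoromethyl)phenyl member's barrier moves by -3.1 kcal/mol and the propyl member's by -3.4 kcal/mol; the gap, the propyl member's barrier less the 3-(trifluoromethyl)phenyl member's, goes from +2.5 kcal/mol to +2.2 kcal/mol: a move of 0.3 kcal/mol. Across 196 counted pairs of 106 reactions in this class, the sizes of the moves have these medians: 3.1 kcal/mol for a barrier, 0.3 kcal/mol for a gap; for eight of ten gaps the move is 0.7 kcal/mol or less; among the 151 pairs with a called gap in electronic energy the order is the same in free energy for 142, the other way round for none and too close to call for 9; the count takes in this pair too. For a further pair of this class, the gap in electronic energy stands for the gap in free energy, give or take 0.7 kcal/mol in eight cases of ten; against a gap's 0.3 kcal/mol, a barrier's own median move is 3.1 kcal/mol: twice as much or more; these numbers are on the change of the kind of energy alone, not on how true the harmonic treatment is. Worked on this pair: a move of 0.3 kcal/mol, within the allowance of 0.7 kcal/mol; and the order stands: the lower barrier is the 3-(trifluoromethyl)phenyl member's in electronic energy and in free energy.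

How often such an estimate holds was counted on some computed cases of the class; for further cases it may hold less often.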